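You asked me what happens to the silyl group in `C[N:2]([SiH3:4])[C:3](c1cccc(Cl)c1)=[O:7]>>C/[N:2]=[C:3](\c1cccc(Cl)c1)[O:7][SiH3:4]`, and how high the climb is, so let us go through it together, slowly.

The forecaster, looking at these two structures, pictured Si4 bridging N2 and O7 at the transition state. As drawn, from left to right, this step is a 1,3-shift of a silyl group from nitrogen to oxygen. You can read the rest of the change straight off the drawing: Si4-N2 breaks, Si4-O7 forms, N2-C3 rises to a double bond, and C3-O7 drops to a single bond.

Now follow the forecaster's reasoning on the height of the climb. It reasoned that silicon would tolerate an expanded coordination at the bridging point. It also reasoned that the lone pair on O7 would already point toward the silyl group. The methyl group on N2 was thought to help nitrogen release the silyl group. The forecaster judged that the chlorine on the ring would leave this account intact. From these thoughts it settled on a figure for the barrier.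

Then it turned to the geometry. The forecaster expected both bonds to silicon to be stretched at the transition state, with the two partial bonds almost equally developed. It reasoned that the two ends of the path would lie close in energy and that the ring closure would be symmetric in character, so the transition state should lie about midway along the path.

Keep those thoughts in mind, and let us take the calculation one item at a time. Before any energy, we need a convention: barriers are counted from the minimum at the reactant end of the path; unless something else is named they are given in free energy (harmonic, 1 M), in the gas phase, at ωB97M-V/def2-TZVP//B3LYP-D3(BJ)/def2-SVP.

Start with the climb itself, which we can compare across several functionals. The barrier in free energy (harmonic, 1 M) above the minimum at the reactant end of the path in the gas phase, always with the saddle point and the minima on both sides as optimised at B3LYP-D3(BJ)/def2-SVP, comes to 11.9 kcal/mol at B3LYP-D3(BJ)/def2-SVP, 11.1 kcal/mol at M06-2X/def2-TZVP, 10.5 kcal/mol at PBE0-D3(BJ)/def2-SVP, 12.2 kcal/mol at ωB97X-D/def2-SVP and 10.3 kcal/mol at ωB97M-V/def2-TZVP. The blind forecast of 24.0 kcal/mol for the barrier in free energy (harmonic, 1 M) above the minimum at the reactant end of the path at ωB97M-V/def2-TZVP//B3LYP-D3(BJ)/def2-SVP in the gas phase came out 13.7 kcal/mol too high.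

What about the far end of the path? There the calculation arrives at a reaction energy of 2.9 kcal/mol in free energy (harmonic, 1 M) between the minima at the two ends of the path at ωB97M-V/def2-TZVP//B3LYP-D3(BJ)/def2-SVP in the gas phase.

You may also ask about the surrounding medium. Going from the gas phase to a conductor-like polarizable continuum model of toluene at B3LYP-D3(BJ)/def2-SVP, in electronic energy, moves the barrier, counted from the reactant at its lowest located minimum, by 0.3 kcal/mol, which counts as about the same. Going from the gas phase to a conductor-like polarizable continuum model of acetonitrile at B3LYP-D3(BJ)/def2-SVP, in electronic energy, moves the barrier, counted from the reactant at its lowest located minimum, by 0.5 kcal/mol, which counts as about the same. Going from the gas phase to the SMD (solvation model based on density) continuum model of toluene at B3LYP-D3(BJ)/def2-SVP, in electronic energy, moves the barrier, counted from the reactant at its lowest located minimum, by 0.0 kcal/mol, which counts as about the same. Going from the gas phase to the SMD (solvation model based on density) continuum model of acetonitrile at B3LYP-D3(BJ)/def2-SVP, in electronic energy, moves the barrier, counted from the reactant at its lowest located minimum, by 0.0 kcal/mol, which counts as about the same.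

Next, the shape of the route. The path has a single stage, and its saddle point carries a single imaginary frequency of 269i cm-1.

Now look at the silicon on the nitrogen side, where the geometry runs from an Si4-N2 distance of 1.80 Å at the reactant end of the path to an Si4-N2 distance of 2.01 Å at the transition state. The forecast of 2.05 Å for Si4-N2 came out 0.04 Å too long, which counts as a hit.

Cross over to the oxygen side, where the optimised structures give an Si4-O7 distance of 1.72 Å at the product end of the path and an Si4-O7 distance of 1.92 Å at the transition state. The forecast of 2.00 Å for Si4-O7 came out 0.08 Å too long, which counts as a hit.

Lengths alone leave one question open, namely how far each bond has come, and for that we need one more convention: the bond orders are of Wiberg's kind, in the IAO basis and the charges are IAO charges, at B3LYP-D3(BJ)/def2-SVP. The two contacts to silicon carry Si4-O7 with a bond order of 0.46 at the transition state and Si4-N2 with a bond order of 0.47. Around the central carbon, the calculation has N2-C3 with a bond order of 1.52 and C3-O7 with a bond order of 1.26.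

Let us check the atoms as well. The charges run from N2 with a charge of -0.43 e at the reactant end of the path to N2 with a charge of -0.34 e at the transition state. On the oxygen, the values are O7 with a charge of -0.48 e at the reactant end of the path and O7 with a charge of -0.54 e at the transition state. The silicon goes from Si4 with a charge of 0.75 e at the reactant end of the path to Si4 with a charge of 0.78 e at the transition state.

Finally, put the progress of the two bonds side by side. Si4-O7 stands at 59% of its change in bond order, and Si4-N2 stands at 46% of its change in bond order. The two forming and breaking bonds have made 53% of their change in bond order on average, and the calculation reports a synchronicity of 0.87 at the transition state. In the motion across the saddle point, Si4-O7 makes up 53% of the stretching of the two forming and breaking bonds in the imaginary mode, and Si4-N2 makes up 47% of the stretching of the two forming and breaking bonds in the imaginary mode. The blind forecast that the transition state would be central holds: the transition state is central.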